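Start with the groups on the reacting atoms, and keep the drawing in view: `C/C(c1cccnc1)=[C:5]1/[CH2:2][C:9](=O)[O:8]1>>CC(c1cccnc1)=[C:5]=[CH2:2].O=[C:9]=[O:8]`. As drawn, from left to right, this step is a loss of carbon dioxide from a 4-alkylidene beta-lactone to an allene. What do you see on the left? A four-membered ring of C2, C5, O8 and C9. C9 carries a carbonyl oxygen outside the ring and is bonded to the ring oxygen O8, so the ring is a lactone. C2 is a methylene group with two hydrogens. And C5? It is bonded to O8 and C2 and has a double bond to a carbon outside the ring, and that carbon holds a methyl group and a pyridine ring. Which bonds change? C2-C9 breaks and O8-C5 breaks. C2-C5 rises to a double bond, and C9-O8 rises to a double bond. What is new on the right? In the allene, C5 stands between two double bonds and C2 is a methylene end. In carbon dioxide, C9 bears two double bonds to oxygen. In this class one molecule passes through the saddle point; level, geometries and harmonic frequencies: B3LYP-D3(BJ)/def2-SVP, gas phase; both barriers count from the reactant at its lowest located minimum. Vibrations keep half a quantum each even at absolute zero: the zero-point energy; its change on the way to the saddle point goes into the barrier. A correction of -3.0 kcal/mol leads from this step's barrier of 47.7 kcal/mol in electronic energy to 44.7 kcal/mol with zero-point energy. Counted over 60 of the class's steps, the correction has a median of -3.0 kcal/mol; the middle four fifths reach from -3.3 kcal/mol to -2.7 kcal/mol; the step told here lies inside that range. For a further step of the class: its electronic barrier less 3.0 kcal/mol, margin 0.3 kcal/mol: enough in at least four of five counted steps. 47.7 kcal/mol less 3.0 kcal/mol leaves 44.7 kcal/mol; computed: 44.7 kcal/mol; the gap, 0.0 kcal/mol, lies inside the margin.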